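Start with what the drawing settles, and nothing else: `CC(=O)c1ccc([C:2]#[N+:3][N-:5][C:1](C)=[CH2:8])cc1>>CC(=O)c1ccc([C:2]2=[N:3][N:5]=[C:1](C)[CH2:8]2)cc1`. C2 carries a benzene ring with an acetyl group at the para position. C1 carries a methyl group and is joined to N5 and to the methylene end C8. N3 and N5 link C2 to C1 in an open chain. The new bond C2-C8 forms at the two ends of that chain. C2-N3 drops from a triple to a double bond, C1-C8 drops to a single bond, and N5-C1 rises to a double bond. The product holds a five-membered ring with two nitrogen atoms in it.

The step drawn here, read from left to right, is a 1,5-electrocyclisation of an N-vinyl nitrile imine.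

A sceptic asks two things before accepting any quoted barrier. How high is the saddle point, and which energy does that height refer to? Does the figure move when the kind of energy changes?

What follows is electronic energy at ωB97M-V/def2-TZVP on geometries from B3LYP-D3(BJ)/def2-SVP in the gas phase wherever nothing else is named, with each barrier counted from the reactant at its lowest located minimum.

On that footing, the step has a 14.0 kcal/mol barrier in electronic energy above the reactant at its lowest located minimum at ωB97M-V/def2-TZVP//B3LYP-D3(BJ)/def2-SVP in the gas phase.

What happens once vibrations enter? Zero-point energy is the energy of vibration that a molecule retains even in its lowest vibrational state. Including it, the step has a 13.2 kcal/mol barrier in electronic energy with zero-point energy above the reactant at its lowest located minimum at ωB97M-V/def2-TZVP//B3LYP-D3(BJ)/def2-SVP in the gas phase.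

And the thermal terms of enthalpy? Going from electronic energy to enthalpy at B3LYP-D3(BJ)/def2-SVP in the gas phase lowers the barrier, counted from the reactant at its lowest located minimum, by 1.4 kcal/mol. As an enthalpy, the step has a 12.6 kcal/mol barrier in enthalpy above the reactant at its lowest located minimum at ωB97M-V/def2-TZVP//B3LYP-D3(BJ)/def2-SVP in the gas phase.

Free energy is the next thing to check. The harmonic treatment gives a 14.4 kcal/mol barrier in free energy (harmonic, 1 atm) above the reactant at its lowest located minimum at ωB97M-V/def2-TZVP//B3LYP-D3(BJ)/def2-SVP in the gas phase.

Does the standard state matter for this step? The calculation has a 14.4 kcal/mol barrier in free energy (harmonic, 1 M) above the reactant at its lowest located minimum at ωB97M-V/def2-TZVP//B3LYP-D3(BJ)/def2-SVP in the gas phase.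

What remains open is the treatment of the low modes. The Grimme treatment brings a 14.0 kcal/mol barrier in free energy (low modes after Grimme, 1 atm) above the reactant at its lowest located minimum at ωB97M-V/def2-TZVP//B3LYP-D3(BJ)/def2-SVP in the gas phase. Its counterpart for the molar standard state is a 14.0 kcal/mol barrier in free energy (low modes after Grimme, 1 M) above the reactant at its lowest located minimum at ωB97M-V/def2-TZVP//B3LYP-D3(BJ)/def2-SVP in the gas phase.

Where does the step lead?

The closure has a -52.0 kcal/mol reaction energy in electronic energy between the minima at the two ends of the path at ωB97M-V/def2-TZVP//B3LYP-D3(BJ)/def2-SVP in the gas phase.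

The path also has a -40.1 kcal/mol reaction energy in electronic energy between the minima at the two ends of the path at B3LYP-D3(BJ)/def2-SVP in the gas phase.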